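In `O=[c:8]1[o:2][c:7](-c2cccc(-c3cccc(Cl)c3)c2)[n:5][s:4]1>>O=[C:8]=[O:2].Clc1cccc(-c2cccc([C:7]#[N+:5][S-:4])c2)c1`, the bonds that have to break are C7-O2 and S4-C8, and no bond has to form between atoms that start apart. As drawn, from left to right, this step is a loss of carbon dioxide from a 1,3,4-oxathiazol-2-one to a nitrile sulfide.

The reactant is a neutral molecule built on a five-membered ring. Going round that ring, the atoms are C8, O2, C7, N5 and S4, with S4 joined back to C8, so the ring holds two carbons, one oxygen, one nitrogen and one sulfur. C8 lies between O2 and S4 and carries an exocyclic oxygen as a carbonyl group. C7 lies between O2 and N5 and bears the one substituent on the ring: a benzene ring with a second benzene ring at the position meta to C7. This second ring carries a chlorine atom meta to the link between the two rings. N5 and S4 bear no substituent, and the sulfur-nitrogen bond of the ring stays intact.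

Breaking C7-O2 and S4-C8 opens the ring at two places and splits the molecule into two fragments. One fragment holds C8, O2 and the exocyclic oxygen: C8-O2 rises to a double bond, and C8 now bears two double bonds to oxygen. The other fragment is an open chain of C7, N5 and S4, with the aryl substituent still on C7. In it, C7-N5 is a triple bond, N5 carries a formal positive charge, and S4 is a terminal atom with a formal negative charge.

Barriers from the reactant at its lowest located minimum, in electronic energy, in the gas phase, on geometries optimised at B3LYP-D3(BJ)/def2-SVP. This step's barrier reads 40.4 kcal/mol at M06-2X/def2-TZVP and 41.4 kcal/mol at ωB97M-V/def2-TZVP, a move by +1.0 kcal/mol. The class's own record, 170 steps computed alike: a median move of +1.1 kcal/mol, eight of ten from +0.7 kcal/mol to +1.2 kcal/mol: this step lies inside that span. In eight of ten or more of these steps the class's median, added to the barrier at M06-2X/def2-TZVP, gave the barrier at ωB97M-V/def2-TZVP to within 0.4 kcal/mol: on a next step of the class computed alike allow for that much. For this step the sum is 41.5 kcal/mol and the barrier at ωB97M-V/def2-TZVP 41.4 kcal/mol: 0.1 kcal/mol apart, within the allowance; without the median added the miss is 1.0 kcal/mol; this step is itself among the 170 steps counted.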